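We look at the groups on the board: `F[C:5]([CH:7]=[CH2:8])=[CH2:1].FC[CH:4]=[O:3]>>FC[C@H:4]1[CH2:1][C:5](F)=[CH:7][CH2:8][O:3]1`. A fluorine sits on C5, the carbon next to the methylene end C1, and a fluoromethyl group sits on C4, the carbon of the aldehyde. The other methylene end, C8, is joined to C7, and O3 is the aldehyde oxygen. In the product C1-C4 and C8-O3 are new bonds, so a six-membered ring closes. C5-C7 rises to a double bond, while C1-C5, C7-C8 and C4-O3 each drop to a single bond. As drawn, from left to right, this step is a hetero-Diels-Alder reaction of a diene with a heterodienophile.

What barrier should we brace for? The forecaster reasoned that a carbon-oxygen double bond would be a weaker partner for a diene than a carbon-carbon one. It thought the fluoromethyl group should help somewhat by pulling electron density away. The barrier should still stay above that of the all-carbon case. For the reaction energy, the forecaster expected a clearly downhill step that would release less than the all-carbon case. It reasoned that the conjugation of the diene would be lost.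

Before any energy, we fix the setting, unless another is named: electronic energy, ωB97M-V/def2-TZVP//B3LYP-D3(BJ)/def2-SVP, the gas phase, with a barrier measured from the separated molecules. The path computed for this step runs through the exo saddle point, though the endo one is lower in energy. The climb to the saddle point comes out as a barrier of 22.6 kcal/mol above the separated molecules, in electronic energy at ωB97M-V/def2-TZVP//B3LYP-D3(BJ)/def2-SVP in the gas phase. On that height, the blind forecast of 27.0 kcal/mol for the barrier in electronic energy above the separated molecules at ωB97M-V/def2-TZVP//B3LYP-D3(BJ)/def2-SVP in the gas phase proved 4.4 kcal/mol too high.

Now we walk through the kinds of energy, starting from that bare value. Zero-point energy brings us to a barrier of 24.9 kcal/mol above the separated molecules, in electronic energy with zero-point energy at ωB97M-V/def2-TZVP//B3LYP-D3(BJ)/def2-SVP in the gas phase. With enthalpy we arrive at a barrier of 23.9 kcal/mol above the separated molecules, in enthalpy at ωB97M-V/def2-TZVP//B3LYP-D3(BJ)/def2-SVP in the gas phase. The free energy of activation is the free-energy difference between the saddle point and its starting state, the quantity that enters the rate constant. Free energy then stands at a barrier of 37.9 kcal/mol above the separated molecules, in free energy (harmonic, 1 atm) at ωB97M-V/def2-TZVP//B3LYP-D3(BJ)/def2-SVP in the gas phase. The low modes, treated after Grimme, give a barrier of 38.2 kcal/mol above the separated molecules, in free energy (low modes after Grimme, 1 atm) at ωB97M-V/def2-TZVP//B3LYP-D3(BJ)/def2-SVP in the gas phase. The standard state is the remaining thing to vary, and here we meet a barrier of 36.0 kcal/mol above the separated molecules, in free energy (harmonic, 1 M) at ωB97M-V/def2-TZVP//B3LYP-D3(BJ)/def2-SVP in the gas phase, and with the low modes a barrier of 36.3 kcal/mol above the separated molecules, in free energy (low modes after Grimme, 1 M) at ωB97M-V/def2-TZVP//B3LYP-D3(BJ)/def2-SVP in the gas phase.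

So far every count starts from the separated molecules. The other zero is the complex of the two partners, the minimum at the reactant end of the path. From that minimum we find a barrier of 23.6 kcal/mol above the complex of the two partners, in electronic energy at ωB97M-V/def2-TZVP//B3LYP-D3(BJ)/def2-SVP in the gas phase. The free-energy count from the same place stands at a barrier of 27.2 kcal/mol above the complex of the two partners, in free energy (low modes after Grimme, 1 atm) at ωB97M-V/def2-TZVP//B3LYP-D3(BJ)/def2-SVP in the gas phase. How far apart do the two zeros lie? Counted from the complex of the two partners the barrier in electronic energy at B3LYP-D3(BJ)/def2-SVP in the gas phase is 2.4 kcal/mol higher than counted from the separated molecules. One caution: in a basis of this size each partner borrows the other's basis functions once the two are close, which lowers the complex and the transition state by a few kcal/mol against the separated molecules (basis-set superposition).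

Now to where the step leads. The step closes with a -28.8 kcal/mol reaction energy between the minima at the two ends of the path, in electronic energy at ωB97M-V/def2-TZVP//B3LYP-D3(BJ)/def2-SVP in the gas phase. Beside it stands a -27.5 kcal/mol reaction energy between the minima at the two ends of the path, in electronic energy at B3LYP-D3(BJ)/def2-SVP in the gas phase. The separated sides give a -29.7 kcal/mol reaction energy between the separate, relaxed molecules of the two sides, in electronic energy at ωB97M-V/def2-TZVP//B3LYP-D3(BJ)/def2-SVP in the gas phase. The blind forecast of -21.0 kcal/mol for the reaction energy in electronic energy between the separate, relaxed molecules of the two sides at ωB97M-V/def2-TZVP//B3LYP-D3(BJ)/def2-SVP in the gas phase proved 8.7 kcal/mol too high.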